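The reactant `COC(=O)C[C:3](=[CH2:2])[CH2:9][B-:1](F)(F)[N+:6](C)=[CH2:8]` has a formal negative charge on boron B1, which bears two fluorine atoms, and a formal positive charge on N6, which bears a methyl group and is double-bonded to the methylene carbon C8. A single bond joins B1 to N6, and B1 also holds the methylene carbon C9. C9 is attached to C3, which is double-bonded to the terminal methylene carbon C2 and carries a methylene group bearing the methyl ester. The product is `COC(=O)C[C:3]([CH2:2][CH2:8][N:6](C)[B:1](F)F)=[CH2:9]`, in which no atom carries a formal charge. Neither molecule as drawn contains a ring. As drawn, from left to right, this step is a transfer of the allyl group from boron to the imine carbon within the adduct of an allylborane with an imine, over a ring of six, giving an aminoborane. On the product side, C2-C8 is a new bond, joining the alkene end of the reactant to its imine carbon. C9-B1 is lost. C3-C9 rises to a double bond, while C2-C3 drops to a single bond. N6-C8 also drops to a single bond, which leaves N6 with three single bonds. Boron B1 is four-coordinate in the reactant and three-coordinate in the product. The allyl unit is attached through C9 on the reactant side and through C2 on the product side. In the product, C2 and C8 form a two-carbon chain linking C3 to N6, and C9 is the terminal methylene carbon of the double bond at C3. A single level serves throughout, B3LYP-D3(BJ)/def2-SVP in the gas phase, for geometries and harmonic frequencies too; both reaction energies are differences between the reactant and the product, each at its lowest located minimum, product side less reactant side; throughout this class one molecule becomes another; the free energies refer to 298.15 K and to ideal gases at 1 atm each; by the entropy term is meant minus the temperature times the step's change of entropy: plus where entropy falls, minus where it rises. A correction of +1.2 kcal/mol leads from this step's reaction energy of -21.0 kcal/mol in electronic energy to -19.8 kcal/mol in free energy. This correction is made of +1.9 kcal/mol in zero-point energy and thermal enthalpy and -0.7 kcal/mol in the entropy term. Over all 17,607 computed steps in which one molecule becomes another, whatever their class, none larger than 26 non-hydrogen atoms, the correction has a median of +0.1 kcal/mol, and four in five lie between -1.6 kcal/mol and +3.1 kcal/mol; a step of an unknown class can go by the rule by the count of molecules: its electronic reaction energy alone, with a margin of 3.0 kcal/mol. Among 192 counted steps of this class the median correction is +1.5 kcal/mol; +0.5 kcal/mol to +2.6 kcal/mol holds four in five; this step lies inside that range. With the class known, add 1.5 kcal/mol to a further step's electronic reaction energy to get the one in free energy, with a margin of 1.1 kcal/mol, and at least four in five of the counted corrections lie that near the median; the two margins come from how far the corrections scatter; the error of the level itself is in neither; a class whose margin is over half of its median (1.1 kcal/mol on 1.5 kcal/mol) settles the correction's sign in four cases of five and leaves its size between +0.5 kcal/mol and +2.6 kcal/mol: the sign carries over, the amount does not. Here the rule by the count of molecules leaves -21.0 kcal/mol as it stands, and the calculation gives -19.8 kcal/mol: a gap of 1.2 kcal/mol, inside that rule's margin of 3.0 kcal/mol. With the class known, -21.0 kcal/mol plus 1.5 kcal/mol comes to -19.5 kcal/mol, which leaves 0.3 kcal/mol to the computed -19.8 kcal/mol, inside the class's margin of 1.1 kcal/mol; of the two the class's rule lands nearer.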